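Question: how high is the barrier when hydroxide displaces chloride from the secondary carbon of `C[CH:4](C)[Cl:3]`, and what does the transition state look like?

On seeing the structures, the forecaster thought of a substitution in which the oxygen would approach C4 from the side opposite the chlorine. The forecaster reasoned that a good leaving group and a small anionic nucleophile should keep the intrinsic cost moderate. It reasoned that the two methyl groups on C4 would add to the barrier, since the carbon would have to flatten while bearing them. The forecaster argued that the polar medium should stabilise the compact anion more than the diffuse transition state, and that this would add further to a barrier counted from the separated molecules. For the geometry, the forecaster assumed that the leaving bond would be stretched only in part from a normal single bond. It thought that the oxygen would still stand some way beyond the length of a finished bond to carbon. The forecaster judged that the step should release much energy, so the transition state was expected to lie toward the reactant side, and the guess was early.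

Now the calculation. The names come first: partner A is `[OH-:1]`, which bears O1, and partner B is `C[CH:4](C)[Cl:3]`, which bears Cl3 and C4. In the drawn structures, O1-C4 forms and C4-Cl3 breaks, and no other bond between heavy atoms changes. The geometry of the saddle point is the first thing to ask about. For the incoming oxygen the optimised structure has an O1-C4 distance of 2.45 Å at the transition state, against an O1-C4 distance of 1.44 Å at the product end of the path. The blind forecast of 2.05 Å for O1-C4 at the transition state is 0.40 Å shorter than the calculated value. The bond to the leaving group shows a C4-Cl3 distance of 2.33 Å, set beside a C4-Cl3 distance of 1.87 Å at the reactant end of the path. On that length, the blind forecast of 2.30 Å for C4-Cl3 at the transition state is 0.03 Å shorter than the calculated value and counts as a hit. The three reacting atoms make an angle O1-C4-Cl3 of 156° at the transition state, and the motion across the saddle point has a single imaginary frequency of 382i cm-1.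

How far have the two bonds come? A word on definitions is needed here: by bond order is meant the Wiberg bond order in the IAO basis, by charge the IAO charge, at B3LYP-D3(BJ)/ma-def2-SVP (with p functions on hydrogen). By that count, O1-C4 has made 20% of its change in bond order at the transition state, and C4-Cl3 has made 47% of its change in bond order. On average the two forming and breaking bonds stand at 34% of their change in bond order. As to where the saddle point lies on the path, the blind forecast that the transition state would be early holds: the saddle point is early.

The charge moves along with the bonds. The leaving atom goes from Cl3 with a charge of -0.24 e at the reactant end of the path to Cl3 with a charge of -0.64 e at the transition state, and partner A has given up 0.18 e of charge at the transition state.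

What remains is the energy, and its convention is this: barriers are counted from the separated molecules; the geometries were optimised in that medium too; unless something else is named they are given in electronic energy, in a conductor-like polarizable continuum model of acetonitrile, at ωB97M-V/def2-TZVP//B3LYP-D3(BJ)/ma-def2-SVP (with p functions on hydrogen). The whole step comes with a -48.8 kcal/mol reaction energy in electronic energy between the separate, relaxed molecules of the two sides at ωB97M-V/def2-TZVP//B3LYP-D3(BJ)/ma-def2-SVP (with p functions on hydrogen) in a conductor-like polarizable continuum model of acetonitrile. For the climb to the saddle point the calculation finds a barrier in electronic energy above the separated molecules at ωB97M-V/def2-TZVP//B3LYP-D3(BJ)/ma-def2-SVP (with p functions on hydrogen) in a conductor-like polarizable continuum model of acetonitrile that comes to 10.7 kcal/mol. The blind forecast of 23.0 kcal/mol for the barrier in electronic energy above the separated molecules at ωB97M-V/def2-TZVP//B3LYP-D3(BJ)/ma-def2-SVP (with p functions on hydrogen) in a conductor-like polarizable continuum model of acetonitrile lies 12.3 kcal/mol over the calculated value.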